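Which bonds have to be made and broken in `N#Cc1cccc(/[N:1]=[CH:9]/[CH:7]=[N+:4]=[N-:3])c1>>N#Cc1cccc(-[n:1]2[cH:9][cH:7][n:4][n:3]2)c1`, and how high is the barrier of this step?

N1-N3 is the one bond to be made, and no bond is broken. N1 and N3 stand at the two ends of the chain of five atoms N1, C9, C7, N4, N3. The step drawn here, read from left to right, is a ring closure of an alpha-diazoimine to a 1,2,3-triazole. In the reactant, N1 carries a benzene ring with a cyano group meta to N1, and a double bond joins N1 to C9. C9 bears one hydrogen and is singly bonded to C7, which also bears one hydrogen. C7 is the diazo carbon: it is doubly bonded to N4, which has a formal positive charge, and N4 is doubly bonded to the terminal N3, which has a formal negative charge. N1-N3 closes the chain. In the same step N1-C9 and C7-N4 drop to single bonds and C9-C7 rises to a double bond. What is new in the product is a five-membered ring of three nitrogens and two carbons, and it carries no formal charge. N1 now bears the benzene ring, C9 and N3 as its three neighbours.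

B3LYP-D3(BJ)/def2-SVP, gas phase, for energies, geometries and harmonic frequencies alike; in this class one molecule passes through the saddle point, and both barriers count from the minimum at the reactant end of the path. Vibrations keep half a quantum each even at absolute zero: the zero-point energy; its change on the way to the saddle point goes into the barrier. With zero-point energy the barrier of this step reads 7.7 kcal/mol, in electronic energy 7.8 kcal/mol: they differ by the correction, -0.1 kcal/mol. The class is counted over 38 steps: their median correction is -0.2 kcal/mol, and four in five of them fall between -0.3 kcal/mol and -0.1 kcal/mol; the step told here lies at the upper end of that range. With 0.2 kcal/mol taken off, the electronic barrier met the barrier with zero-point energy within 0.1 kcal/mol in at least four of five counted steps; the same serves for a further step of the class. Checked on this step itself: 7.6 kcal/mol from the rule, 7.7 kcal/mol from the calculation, a distance of 0.1 kcal/mol, inside the margin.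

How often such an estimate holds was counted on some computed cases of the class; for further cases it may hold less often.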